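`CC(=O)[N-:8][N+:4](C)=[CH2:1].OC[C:5]#[CH:2]>>CC(=O)[N:8]1[N:4](C)[CH2:1][C:5](CO)=[CH:2]1`

`CC(=O)[N-:8][N+:4](C)=[CH2:1].C[C:5]#[CH:2]>>CC(=O)[N:8]1[N:4](C)[CH2:1][C:5](C)=[CH:2]1`

The two reactions shown share their class: either one, taken from left to right as drawn, is a 1,3-dipolar cycloaddition of an azomethine imine to an alkyne.

One change between the two structures: the hydroxymethyl member has a hydroxymethyl group on C5 where the methyl member has a methyl group. Left-hand side of each: the same azomethine imine, with C1 double-bonded to N4, N4 bonded to N8, a formal positive charge on N4 and a formal negative charge on N8; beside it the alkyne, with C5 triple-bonded to the terminal carbon C2. Right-hand side of each: one molecule, a five-membered ring with no formal charges. Going round the ring: N8, N4, C1, C5, C2, and back to N8. Two bonds form, alike in both members: C1-C5 and N8-C2. C1-N4 drops to a single bond, and C5-C2 drops to a double bond. The changed group stands on C5 on both sides, directly on an atom whose bonds change: on the left on an alkyne carbon, on the right on the ring carbon that carries the new C1-C5 bond. In the hydroxymethyl member the oxygen is attached to the group's carbon, one atom away from C5.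

Structures are not part of the comparison: reactants and products are the gas-phase ones in both media; both reaction energies are defined alike: the difference between the separate, relaxed molecules of the two sides, with the left-hand side subtracted; what is compared throughout is the electronic reaction energy at B3LYP-D3(BJ)/def2-SVP; reaction energies are ranked with their signs, the more negative being the lower, and not ranked at 1.0 kcal/mol or less apart.

Taken in the gas phase, the reaction energy is -66.2 kcal/mol in the hydroxymethyl member's case and -63.5 kcal/mol in the methyl member's, so that the hydroxymethyl member lies 2.7 kcal/mol lower.

The hydroxymethyl member has a reaction energy of -63.9 kcal/mol in a conductor-like polarizable continuum model of toluene, the methyl member one of -61.0 kcal/mol; the hydroxymethyl member's reaction energy is the lower of the two, by 2.9 kcal/mol.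

Subtracting the hydroxymethyl member's reaction energy from the methyl member's gives the energy of a formal exchange: the methyl member's reaction forwards, the hydroxymethyl member's backwards.

On going from the gas phase to the conductor-like model of toluene the reaction energy of the hydroxymethyl member shifts by +2.3 kcal/mol, the one of the methyl member by +2.5 kcal/mol; that takes the difference from +2.7 kcal/mol to +2.9 kcal/mol: a change of 0.2 kcal/mol.

For 79 pairs from 92 reactions of the class, the median sizes are 2.9 kcal/mol for the shift of a reaction energy and 0.4 kcal/mol for the change of a difference; in eight pairs out of ten the change stays at 1.0 kcal/mol or less; a lower member is named in the gas phase in 55 pairs; in the conductor-like model of toluene that member stays lower in 54, gives way in none, and the call is too close in 1; this pair is part of that count.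

In the case of one more pair from this class, the difference in the gas phase serves as the estimate in the conductor-like model of toluene, to within 1.0 kcal/mol eight times out of ten; in 54 of the 55 ranked pairs the lower member stays the same; for a single reaction energy the median shift is 2.9 kcal/mol, two times the difference's 0.4 kcal/mol or more; the counts compare one setting with the other and give no verdict on the continuum model.

The rule, applied to this pair, misses by 0.2 kcal/mol, within the 1.0 kcal/mol allowed; and the hydroxymethyl member keeps the lower reaction energy from the gas phase to the conductor-like model of toluene.

How often such an estimate holds was counted on some computed cases of the class; for further cases it may hold less often.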